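`C[C@@H:4]1[CH2:6][C:8](=O)[O:2]1>>C[CH:4]=[CH2:6].O=[C:8]=[O:2]`

`O=[C:8]1[CH2:6][C@H:4](c2ccc(Br)cc2)[O:2]1>>O=[C:8]=[O:2].Brc1ccc([CH:4]=[CH2:6])cc1`

Read from left to right, both reactions drawn here are of one class: each is a loss of carbon dioxide from a beta-lactone ([2+2] cycloreversion to an alkene).

Single change between the two structures: the group on C4, a methyl group in the methyl member, a 4-bromophenyl group in the 4-bromophenyl member. Each reactant is a beta-lactone: a four-membered ring of three carbons and one oxygen, with a carbonyl group in the ring. Walking round it: O2 is the ring oxygen, bonded to the carbonyl carbon C8; C8 is bonded to the methylene carbon C6; C6 is bonded to C4, which carries one hydrogen and the varied group and closes the ring back to O2. For both members, two bonds break: C6-C8 and C4-O2. No new bond joins atoms that were apart. C6-C4 rises to a double bond, and O2-C8 rises to a double bond. Place of the group: directly on C4, an atom that loses a bond. In the 4-bromophenyl member the bromine sits further off, para to C4 on the benzene ring. Products: carbon dioxide in both, built from C8, O2 and the carbonyl oxygen, plus an alkene holding C4 and C6. That alkene is propene for the methyl member and, for the 4-bromophenyl member, the alkene with that group on C4.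

One set of geometries, from the gas phase, serves both media; all barriers here are electronic energies from one level, B3LYP-D3(BJ)/def2-SVP; a barrier means, for both members, the height above the reactant at its lowest located minimum; two barriers that lie 1.0 kcal/mol or less apart count as too close to call.

In the gas phase the barrier is 37.1 kcal/mol for the methyl member and 32.0 kcal/mol for the 4-bromophenyl member, a gap of 5.1 kcal/mol with the 4-bromophenyl member as the lower.

The methyl member comes to a barrier of 34.2 kcal/mol in a conductor-like polarizable continuum model of acetonitrile, the 4-bromophenyl member to one of 26.2 kcal/mol; the gap is 8.0 kcal/mol, and the lower barrier is the 4-bromophenyl member's.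

With the change of medium the methyl member's barrier moves by -2.9 kcal/mol and the 4-bromophenyl member's by -5.8 kcal/mol: the gap (the 4-bromophenyl member's barrier less the methyl member's) goes from -5.1 kcal/mol to -8.0 kcal/mol and so moves by 2.9 kcal/mol.

Among 196 counted pairs that 106 reactions of the class form, the median size of a barrier's move is 4.3 kcal/mol, that of a gap's move 1.4 kcal/mol; 3.1 kcal/mol or less is the move of eight gaps in ten; where the gap is called in the gas phase, in 151 pairs, the order holds in the conductor-like model of acetonitrile in 140, turns in none and is too close to call in 11; this pair is one of those counted.

As for a further pair of this class, the gap in the gas phase stands for the gap in the conductor-like model of acetonitrile, give or take 3.1 kcal/mol in eight cases of ten; a single barrier is another matter: its median move, 4.3 kcal/mol, is at least twice the gap's, 1.4 kcal/mol; what is counted is what the change of medium does to a pair's gap, not the error of the continuum model.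

Worked on this pair: a move of 2.9 kcal/mol, within the allowance of 3.1 kcal/mol; the 4-bromophenyl member has the lower barrier in the gas phase and in the conductor-like model of acetonitrile alike: the order holds.

How often such an estimate holds was counted on some computed cases of the class; for further cases it may hold less often.

On the same geometries the more reliable ωB97M-V/def2-TZVP gives gas-phase barriers of 41.3 kcal/mol for the methyl member and 39.2 kcal/mol for the 4-bromophenyl member.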